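`O=[C:8]=[CH:7]Br.CC(C)(C)OC[CH:4]=[O:3]`

C7-C4 and C8-O3 are the two bonds that have to be made, and each of them joins one molecule to the other. C7-C8 drops to a single bond, and C4-O3 drops to a single bond. The whole change is drawn as `O=[C:8]=[CH:7]Br.CC(C)(C)OC[CH:4]=[O:3]>>CC(C)(C)OC[C@@H:4]1[C@@H:7](Br)[C:8](=O)[O:3]1`.

The first molecule is bromoketene, `O=[C:8]=[CH:7]Br`. Its backbone runs from the oxygen through C8 to C7, with a double bond on either side of C8. C7 carries the bromine atom and one hydrogen. C8 has no substituent beyond its two double bonds.

The second molecule is tert-butoxyacetaldehyde, `CC(C)(C)OC[CH:4]=[O:3]`. Its formyl group is made up of C4, O3 and one hydrogen. C4 is bonded to a methylene carbon, and that methylene carbon is bonded to an ether oxygen, which carries the tert-butyl group. The bromine atom thus stands directly on a reacting atom, while the ether oxygen stands two bonds away from C4.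

The product is `CC(C)(C)OC[C@@H:4]1[C@@H:7](Br)[C:8](=O)[O:3]1`, a cyclic ester with a four-membered ring. Read around the ring, its atoms are C4, C7, C8 and O3. C8 is now the carbonyl carbon of the ester, and the oxygen that it carried in the bromoketene stands outside the ring as the carbonyl oxygen. O3 is the ring oxygen, bonded to C4 and to C8. The bromine atom is still on C7, next to its hydrogen. C4 keeps its hydrogen and carries the tert-butoxymethyl chain, so the bromine atom and this chain stand on adjacent ring carbons. Every atom of both molecules appears in the product, and the ether linkage and the tert-butyl group are drawn as they were in the aldehyde. The product is drawn with a defined configuration at C4 and at C7.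

This reaction's class has a card, which rests on 30 reactions of our own computing; each is, as drawn, a [2+2] cycloaddition of a ketene with a carbonyl compound to a beta-lactone, and has a path that joins its two ends; all of them pair a monosubstituted ketene with an aliphatic aldehyde, vary in the group on the ketene's end carbon and in the group on the methylene carbon beside the formyl group, and have a halogen and a group bound through O, N, S or Se as their varied groups. The level is ωB97M-V/def2-TZVP//B3LYP-D3(BJ)/def2-SVP in the gas phase, the energies are electronic, and a barrier counts from the separated molecules. On the card the middle eight tenths of the barriers run from 10.9 kcal/mol to 19.7 kcal/mol, around a median of 16.5 kcal/mol. As an estimate for a member left out, the median of the others has a mean absolute error of 3.2 kcal/mol; for 40% of the members it lies within two kcal/mol. Left out in its turn, this reaction is given 16.2 kcal/mol. The calculation gives a barrier of 18.9 kcal/mol. Among the card's barriers this one lies inside the span that holds eight of ten. The estimate came out 2.7 kcal/mol too low, a miss about as large as the card's mean error of 3.2 kcal/mol. At the saddle point, C7-C4 measures 2.22 Å to 2.50 Å in eight of ten of the card's reactions, 2.35 Å by the card's estimate and 2.42 Å in the calculation; C8-O3 measures 1.63 Å to 1.90 Å in eight of ten of the card's reactions, 1.79 Å by the card's estimate and 1.64 Å in the calculation. As judged by how far its bonds have changed, the saddle point is central.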